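The oxazol-2-yl member: `O=[C:2]1[O:5][CH2:7][C@@H:3]1c1ncco1>>O=[C:2]=[O:5].c1coc([CH:3]=[CH2:7])n1`. The trifluoromethyl member: `O=[C:2]1[O:5][CH2:7][C@H:3]1C(F)(F)F>>O=[C:2]=[O:5].FC(F)(F)[CH:3]=[CH2:7]`.

The pair shown is made of two reactions of a single class: from left to right as drawn, a loss of carbon dioxide from a beta-lactone ([2+2] cycloreversion to an alkene) each time.

Both the oxazol-2-yl member and the trifluoromethyl member have on the left-hand side a single molecule built on the same four-membered ring, made of C2, O5, C7 and C3, with a carbonyl oxygen on C2. On the right-hand side of each stand two separate molecules: carbon dioxide, made of C2, O5 and that carbonyl oxygen, and an alkene, whose double bond joins C3 and C7. The bond changes are the same in both members. Two ring bonds are gone: C3-C2 breaks and C7-O5 breaks. C3-C7, a single bond on the left-hand side, rises to a double bond, and O5-C2 rises to a double bond as well. The one group that is changed is the substituent on C3: an oxazol-2-yl ring in the oxazol-2-yl member, a trifluoromethyl group in the trifluoromethyl member. On the left-hand side it sits directly on C3, a ring atom whose bonds change, with C2 and C7 as its neighbours in the ring. On the right-hand side it is still on C3, now an alkene carbon with C7 as the methylene end beside it, and carbon dioxide carries none of it.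

One definition serves both members: right-hand side less left-hand side, taken between the separate, relaxed molecules of the two sides; the four numbers rest on the structures optimised at B3LYP-D3(BJ)/def2-SVP, on which the harmonic frequencies are computed at the same level; reaction energies are ranked with their signs, the more negative being the lower, and not ranked at 1.0 kcal/mol or less apart; the four reaction energies are computed at B3LYP-D3(BJ)/def2-SVP for the gas phase; in the free energies the temperature is 298.15 K and each molecule is an ideal gas at 1 atm; two product molecules have more free motion than the one reactant had, and only the free energy counts that gain of entropy.

In electronic energy, -15.5 kcal/mol is computed as the reaction energy of the oxazol-2-yl member, -11.6 kcal/mol as that of the trifluoromethyl member: the oxazol-2-yl member is lower in reaction energy by 3.9 kcal/mol.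

In free energy the reaction energy of the oxazol-2-yl member is -28.8 kcal/mol and that of the trifluoromethyl member -25.5 kcal/mol: a difference of 3.3 kcal/mol, and the oxazol-2-yl member lies lower.

Run the trifluoromethyl member's reaction forwards and the oxazol-2-yl member's backwards, on paper: the energy of that exchange is the trifluoromethyl member's reaction energy less the oxazol-2-yl member's.

On going from electronic energy to free energy the reaction energy of the oxazol-2-yl member shifts by -13.3 kcal/mol, the one of the trifluoromethyl member by -13.9 kcal/mol; the difference between the two changes by 0.6 kcal/mol, from +3.9 kcal/mol to +3.3 kcal/mol.

The count for this class covers 196 pairs built from 106 reactions: this change of the kind of energy shifts a reaction energy by 13.7 kcal/mol and the difference within a pair by 0.4 kcal/mol, median sizes; in eight pairs out of ten the difference changes by at most 0.7 kcal/mol; a lower member is named in electronic energy in 140 pairs; in free energy that member stays lower in 133, gives way in none, and the call is too close in 7; that count includes this pair.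

For a pair of the class that was not counted, the difference in electronic energy serves as the estimate in free energy, to within 0.7 kcal/mol eight times out of ten; the lower member stays the lower in 133 of 140 pairs that can be ranked; the 0.4 kcal/mol of a difference compares with 13.7 kcal/mol for a reaction energy on its own: at least double; the accuracy of the harmonic treatment is not what these counts test.

Carried over unchanged, this pair's difference would be off by 0.6 kcal/mol, within the 0.7 kcal/mol allowed; the oxazol-2-yl member stays the lower member, in electronic energy and in free energy.

How often such an estimate holds was counted on some computed cases of the class; for further cases it may hold less often.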